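The bonds to be made and broken are read from the labels of `[H]/N=[C:3](\C)[C:7](=C)/[C:9](N)=[N:8]/C>>[H]/N=[C:3](\C)[N:8](C)[C:9](N)=[C:7]=C`. The steps of one class all share one pattern of changing bonds between the same elements; in this step a carbon-nitrogen bond forms, a carbon-carbon bond breaks, a carbon-carbon single bond becomes a double bond and a carbon-nitrogen double bond becomes a single bond; the members are steps that start from one molecule, taken from a public data set and computed anew. In the steps of one class the same bonds change and the same ones share an atom; the members have at most 10 non-hydrogen atoms.

C3-N8 is the bond to be made and C7-C3 the bond to be broken. The reactant is an open-chained molecule with C7 at its centre. C7 carries a methylene end through a double bond and is singly bonded to two carbons, C3 and C9. C3 is the carbon of an imine: it bears a methyl group and a double bond to a nitrogen that carries one hydrogen. C9 is the carbon of an amidine: it bears an amino group and a double bond to N8, and N8 bears a methyl group. Between C3 and N8 in the reactant lie C7 and C9, and the new bond joins the two ends of that four-atom chain. At the saddle point the reacting atoms C3, C7, C9 and N8 form a ring of four atoms. In the same step C9-C7 rises to a double bond and C9-N8 drops to a single bond. In the product N8 bears three single bonds, to C3, to C9 and to its methyl group, and C7 is the central carbon of an allene unit, double-bonded to C9 and to the methylene carbon.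

The two barriers are taken from the minimum at the reactant end of the path; one level serves throughout, B3LYP-D3(BJ)/def2-SVP in the gas phase, for geometries and harmonic frequencies too; in this class one molecule passes through the saddle point. The energy that vibrations keep at absolute zero, the zero-point energy, differs between starting point and saddle point: that difference is added to the electronic barrier. This step has an electronic barrier of 53.8 kcal/mol; with zero-point energy it stands at 51.8 kcal/mol: a correction of -2.0 kcal/mol. In the 281 steps counted for this class the median correction is -2.1 kcal/mol, four in five from -3.2 kcal/mol to -1.4 kcal/mol; this step's correction lies inside that range. On a further step of the class take 2.1 kcal/mol off the electronic barrier and keep a margin of 1.1 kcal/mol: that held in at least four of five counted steps. The rule's answer for this step is 51.7 kcal/mol, the calculated barrier 51.8 kcal/mol; they part by 0.1 kcal/mol: inside the margin.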